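Student: Here is the step, `Cl[C:7]1=[CH:6]C[CH:5]=[CH:8]1.CC(=O)OC[CH:9]=[O:1]>>CC(=O)OC[C@H:9]1[C@@H:5]2C[C@@H:6]([C:7](Cl)=[CH:8]2)[O:1]1`; how high is its barrier, and how far does that number differ from one level of theory to another?

Tutor: Start with the bonds, reading the labels. C5-C9 and C6-O1 are the new bonds, and they join the two molecules. C9-O1, the carbon-oxygen double bond of the partner with the acetoxymethyl group, drops to a single bond. In the carbon ring, C7-C6 and C5-C8 each drop to a single bond, and C8-C7 rises to a double bond. The chlorine stays on C7, and the acetoxymethyl group stays on C9.

The step drawn here, read from left to right, is a hetero-Diels-Alder reaction of a diene with a heterodienophile.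

At the saddle point the reacting atoms form a ring of six atoms, and the shape is endo, with acetoxymethyl as the reference group. That saddle point and the minima on both sides were optimised at B3LYP-D3(BJ)/def2-SVP; each other level here is a single point on those same geometries. So ask the same things of each level. How high is the barrier? What is the reaction energy? How large is the shift against the level of the geometry?

Begin at the geometry's own level. Energies are given in electronic energy at B3LYP-D3(BJ)/def2-SVP in the gas phase and a barrier is counted from the separated molecules, unless something else is named. The calculation gives the step a 15.7 kcal/mol barrier above the separated molecules, in electronic energy at B3LYP-D3(BJ)/def2-SVP in the gas phase. Across the whole step the balance is a reaction energy of -13.0 kcal/mol between the separate, relaxed molecules of the two sides, in electronic energy at B3LYP-D3(BJ)/def2-SVP in the gas phase.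

Now leave the structures as they are and take the next level. The step now has a 13.0 kcal/mol barrier above the separated molecules, in electronic energy at PBE0-D3(BJ)/def2-SVP//B3LYP-D3(BJ)/def2-SVP in the gas phase. Its balance comes out as a reaction energy of -21.1 kcal/mol between the separate, relaxed molecules of the two sides, in electronic energy at PBE0-D3(BJ)/def2-SVP//B3LYP-D3(BJ)/def2-SVP in the gas phase. With B3LYP-D3(BJ)/def2-SVP as the reference, PBE0-D3(BJ)/def2-SVP//B3LYP-D3(BJ)/def2-SVP gives a barrier, counted from the separated molecules, that is 2.7 kcal/mol lower, in electronic energy in the gas phase.

One more single point remains, on the same structures. Here the step has a 20.2 kcal/mol barrier above the separated molecules, in electronic energy at ωB97X-D/6-311+G(d,p)//B3LYP-D3(BJ)/def2-SVP in the gas phase. Its balance is a reaction energy of -13.0 kcal/mol between the separate, relaxed molecules of the two sides, in electronic energy at ωB97X-D/6-311+G(d,p)//B3LYP-D3(BJ)/def2-SVP in the gas phase. With B3LYP-D3(BJ)/def2-SVP as the reference, ωB97X-D/6-311+G(d,p)//B3LYP-D3(BJ)/def2-SVP gives a barrier, counted from the separated molecules, that is 4.5 kcal/mol higher, in electronic energy in the gas phase.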